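The forecaster in this case could see the structures, the bonds that change, the level of theory, the medium and what was being asked; it could see no number of the calculation, neither an energy nor a distance. The reaction as drawn is `[H]/[N:8]=[C:7](/C)C[C:6](=O)[C:9](=O)O>>C[C:7]1([NH:8][C:9](=O)O)C[C:6]1=O`. On the left, N8 is doubly bonded to C7, and C7 carries a methyl group and a methylene group. That methylene group leads to the ketone carbon C6, and C6 is bonded to the carboxyl carbon C9. On the right, C6, C7 and the methylene carbon make up a three-membered ring. C6 keeps its carbonyl oxygen, and C7 carries the methyl group and a nitrogen that now bears the carboxyl carbon. Read across the arrow, C6-C7 forms, C9-N8 forms, C9-C6 breaks and C7-N8 drops to a single bond. The hydrogen on N8 stays on N8, and the hydroxyl group stays on C9. The four atoms C6, C7, N8 and C9 carry all of these changes, and they form a ring of four atoms at the transition state.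

From these structures alone the forecaster reasoned that N8 would attack the electrophilic carbon C9 with ease. It thought that this attack would give a linkage like that of an amide, a stabilising change. The forecaster judged the hard part to be the cleavage of C9-C6 and the closure of C6-C7. It reasoned that the cleavage would break a strong carbon-carbon bond between two carbonyl carbons. It reasoned that the closure would build a three-membered ring while C7 would become tetrahedral. The methyl group on C7 and the ketone oxygen on C6 were thought to offer some help. The forecaster concluded that the cleavage and the closure should set the height of the barrier, and it guessed a figure for that height. The forecaster reasoned that the step should be roughly thermoneutral to mildly endothermic, so the transition state should sit around the middle of the path. It expected C9-C6 to be stretched at that point. It guessed a length for C6-C7 as well.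

The calculation locates a saddle point with a single imaginary frequency of 1014i cm-1, and the path has a single stage. The first quantity to settle is the height of that saddle point. Unless something else is named, an energy here is an electronic energy at ωB97M-V/def2-TZVP on geometries from B3LYP-D3(BJ)/def2-SVP in the gas phase, and a barrier is counted from the minimum at the reactant end of the path. Three methods give the height on the same structures. Keeping the structures of the saddle point and of the minima on both sides as B3LYP-D3(BJ)/def2-SVP gave them, the barrier in electronic energy above the minimum at the reactant end of the path in the gas phase is 94.6 kcal/mol at B3LYP-D3(BJ)/def2-SVP, 92.7 kcal/mol at M06-2X/def2-TZVP and 92.9 kcal/mol at ωB97M-V/def2-TZVP. On that height, the blind forecast of 46.0 kcal/mol for the barrier in electronic energy above the minimum at the reactant end of the path at ωB97M-V/def2-TZVP//B3LYP-D3(BJ)/def2-SVP in the gas phase came out 46.9 kcal/mol too low.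

The geometry of the saddle point comes next, beginning with the ring closure. For the closing bond, the optimised structure shows a C6-C7 distance of 1.95 Å at the transition state beside a C6-C7 distance of 1.49 Å at the product end of the path. The blind forecast of 2.10 Å for C6-C7 at the transition state came out 0.15 Å too long, which counts as a hit. The bond being cleaved is traced from a C9-C6 distance of 1.55 Å at the reactant end of the path to a C9-C6 distance of 1.98 Å at the transition state. The forecast of 1.95 Å for C9-C6 came out 0.03 Å too short, which counts as a hit. The remaining forming bond appears with a C9-N8 distance of 1.66 Å and a C9-N8 distance of 1.37 Å at the product end of the path. The imaginary mode spreads its motion over these same three bonds. C9-C6 makes up 49% of the stretching of the three forming and breaking bonds in the imaginary mode, C9-N8 makes up 36% of the stretching of the three forming and breaking bonds in the imaginary mode, and C6-C7 makes up 15% of the stretching of the three forming and breaking bonds in the imaginary mode.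

How far has each changing bond travelled at the saddle point? A length alone leaves that open, and a second measure is needed. By bond order is meant the Wiberg bond order in the IAO basis, by charge the IAO charge, at B3LYP-D3(BJ)/def2-SVP. On that measure the structure has C6-C7 with a bond order of 0.24 at the transition state, C9-N8 with a bond order of 0.61 and C9-C6 with a bond order of 0.42. The drawn double bond appears as C7-N8 with a bond order of 1.24. The bond order of C6-C7 at the transition state, 0.24, is smaller than that of C9-N8, 0.61. In terms of progress, C6-C7 has covered 25% of the way to its product bond order at the transition state, and C9-N8 has covered 53% of the way to its product bond order. C9-C6 has covered 53% of the way to its product bond order, and at the transition state, C9-C6 and C9-N8 are about equally far along. The three forming and breaking bonds have made 43% of their change in bond order on average at the transition state, with a synchronicity of 0.79 at the transition state. As for the position of the saddle point on the path, the blind forecast that the transition state would be central holds: the saddle point is central.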